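`O=C[C@@H:6]1[NH:8][CH2:9]1`

A formyl group sits on C6 of a three-membered ring, with N8 and C9 as the other two ring atoms, in the step `O=C[C@@H:6]1[NH:8][CH2:9]1>>[O-]C=[C+:6][NH:8][CH3:9]`. C6 also carries the hydrogen H6, N8 keeps its own hydrogen, and C9 is a methylene end. Now read across the arrow. The ring is gone and C9 stands as a methyl group on N8. C6-C9 breaks, C6-H6 breaks and C9-H6 forms, so H6 has moved from one ring carbon to the other. The product as drawn carries a formal plus charge on C6 and a formal minus charge on the oxygen.

The saddle point and the minima on both sides were optimised at B3LYP-D3(BJ)/def2-SVP, in the gas phase. At that saddle point, three of the four named atoms form a ring, and a bond that changes lies outside it. Every other level here is a single point on those structures. How high is the barrier for this hydrogen shift and ring opening, and what does each level make of it? Barriers are counted from the minimum at the reactant end of the path; unless something else is named they are given in electronic energy, in the gas phase, at B3LYP-D3(BJ)/def2-SVP. The step faces a barrier in electronic energy above the minimum at the reactant end of the path at B3LYP-D3(BJ)/def2-SVP in the gas phase that comes to 78.9 kcal/mol. Next comes a barrier in electronic energy above the minimum at the reactant end of the path at B3LYP/def2-SVP//B3LYP-D3(BJ)/def2-SVP in the gas phase that comes to 79.0 kcal/mol. The third figure for this saddle point is a barrier in electronic energy above the minimum at the reactant end of the path at ωB97M-V/def2-TZVP//B3LYP-D3(BJ)/def2-SVP in the gas phase that comes to 77.1 kcal/mol.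

And what separates the open product from the ring? The calculation starts with a reaction energy in electronic energy between the minima at the two ends of the path at B3LYP-D3(BJ)/def2-SVP in the gas phase that comes to 19.6 kcal/mol. Beside it stands a reaction energy in electronic energy between the minima at the two ends of the path at B3LYP/def2-SVP//B3LYP-D3(BJ)/def2-SVP in the gas phase that comes to 18.9 kcal/mol. The last entry is a reaction energy in electronic energy between the minima at the two ends of the path at ωB97M-V/def2-TZVP//B3LYP-D3(BJ)/def2-SVP in the gas phase that comes to 22.0 kcal/mol.

Back to the barrier, and to how far each level sits from the geometry's own. The dispersion term comes first. At B3LYP-D3(BJ)/def2-SVP, in electronic energy, the D3(BJ) dispersion term moves the barrier, counted from the minimum at the reactant end of the path, by 0.1 kcal/mol, which counts as about the same. Then the third level. Set against B3LYP-D3(BJ)/def2-SVP, ωB97M-V/def2-TZVP//B3LYP-D3(BJ)/def2-SVP lowers the barrier, counted from the minimum at the reactant end of the path, by 1.8 kcal/mol, both in electronic energy in the gas phase.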